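Which bonds form and which break? `c1c[cH:9][n:12][nH]1>>c1[cH+][nH][nH:12][c-:9]1` is the first reaction. Two bonds change in it: C9-H9 breaks and N12-H9 forms. The reactant `c1[cH:9][n:12][nH]c1` is pyrazole, a five-membered unsaturated ring of three carbons and two neighbouring nitrogens. One nitrogen carries a hydrogen. The other, N12, carries none and is bonded to the ring carbon C9. H9 starts on C9 and ends on N12, the atom next to it in the ring. Nothing leaves the molecule, and the ring keeps its five atoms. In the product `[c-:9]1c[cH+][nH][nH:12]1` both nitrogens carry a hydrogen, C9 carries none and is drawn with a formal negative charge, and the ring carbon next to the other nitrogen is drawn with a formal positive charge. What is new at the end is a second nitrogen-hydrogen bond and a ring carbon bare of hydrogen; what is gone is one carbon-hydrogen bond. The product has the atoms of the reactant in another arrangement.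

`N#C[C@H:11]1C[CH2:3][NH:6]1>>[H][H].[N-]=C=[C:11]1C[CH+:3][NH:6]1` is the second reaction. Three bonds change as drawn: C3-H3 breaks, C11-H11 breaks and H11-H3 forms. The reactant `N#C[C@H:11]1C[CH2:3][NH:6]1` is a saturated four-membered ring of three carbons and one nitrogen, with a cyano group on a ring carbon next to the nitrogen. N6 is the ring nitrogen and carries a hydrogen; C11 and C3 are its two neighbours in the ring. C11 bears the cyano group and H11 and is a stereocentre as drawn. C3 is a methylene carbon, and H3 is one of its two hydrogens. C11 and C3 are not bonded to each other; a further methylene carbon, without a label, links them and completes the ring. H3 and H11 come from two different carbons and end bonded to each other in `[H][H]`, dihydrogen, a molecule of its own. The other product, `[N-]=C=[C:11]1C[CH+:3][NH:6]1`, keeps the four-membered ring. In it C11 is drawn with a double bond to the former cyano carbon, which in turn is drawn with a double bond to a terminal nitrogen of formal negative charge. C3 keeps one hydrogen and is drawn with a formal positive charge. The stereocentre of the reactant is gone: C11 now has three neighbours.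

Read off the drawings, the two reactions are alike in several points. Each starts from one neutral molecule with a nitrogen-containing ring, each keeps that ring closed, each breaks a bond from a hydrogen to a ring carbon next to nitrogen, and each ends in a structure drawn with one positive and one negative formal charge on separate atoms. They differ in several points too. The rings have five and four atoms; one is unsaturated and the other saturated; one holds two nitrogens and the other one. Only the second reaction's molecule has a cyano group. In the first reaction one hydrogen moves and stays in the molecule; in the second reaction two hydrogens leave it, joined as a pair. How many molecules stand at each end, and is hydrogen among the reacting atoms? On these counts, the second reaction turns one molecule into two, the first reaction one into one; in both a hydrogen is among the atoms whose bonds form or break. How high is each barrier, and what does each kind of energy make of it? All barriers here stand at ωB97M-V/def2-TZVP on geometries from B3LYP-D3(BJ)/def2-SVP in the gas phase; each barrier is counted from the minimum at the reactant end of the path. Zero-point and thermal terms come from the frequencies at B3LYP-D3(BJ)/def2-SVP, at 298.15 K. From electronic energy to free energy, the first reaction's barrier in kcal/mol reads 80.4, 76.3 (zero-point energy added), 76.4 (enthalpy), 76.2 (free energy, harmonic, 1 atm), 76.2 (free energy, low modes after Grimme, 1 M). For the second reaction, in kcal/mol: 78.0 in electronic energy, 72.5 with zero-point energy, 72.4 as an enthalpy, 72.8 as a free energy (harmonic, 1 atm), 72.8 as a free energy (low modes after Grimme, 1 M). What does zero-point energy do to each barrier? In the calculation, adding zero-point energy moves the second reaction's barrier by -5.5 kcal/mol and the first reaction's by -4.1 kcal/mol: the second reaction's step is the lower by 1.4 kcal/mol. Next comes the step from enthalpy to free energy: from enthalpy to free energy (harmonic, 1 atm) the first reaction's barrier shifts by -0.2 kcal/mol and the second's by +0.4 kcal/mol: the two steps are about the same. Where do the two zero-point steps stand among other computed reactions of their kinds? For the hydrogen shift in the pyrazole ring, the first reaction's zero-point step, -4.1 kcal/mol, lies below the first tenth of the 5,363 computed reactions in which one molecule stays one: median -2.2 kcal/mol, first and last tenth -3.9 kcal/mol and -0.9 kcal/mol. For the departure of dihydrogen from the four-membered ring, the second reaction's zero-point step, -5.5 kcal/mol, lies between the first and the last tenth of the 1,588 computed reactions in which one molecule ends as more: median -4.2 kcal/mol, first and last tenth -6.1 kcal/mol and -2.3 kcal/mol. The fifth kind of energy also changes the standard state. A move of the standard state from 1 atm to 1 M changes neither free-energy barrier: one species goes in and one saddle point comes out in each reaction. Which barrier stands where at the two ends of the series? Set side by side, the first reaction's barrier is the higher in both: by 2.4 kcal/mol in electronic energy and by 3.4 kcal/mol in free energy (low modes after Grimme, 1 M), a gap wider by 1.0 kcal/mol. How common is this order of the zero-point steps? Over the computed pairs, the zero-point step is the lower for the reaction whose molecule ends as more, as in 73 of 100 pairs of this kind.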